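Student: How high is the barrier for `CC(C)(C)[C:1]#[N+:3][N-:2]C.C[C:4]#[CH:9]>>CC(C)(C)[c:1]1[n:3][n:2](C)[c:4](C)[cH:9]1`, and how far does that number differ from one level of theory to another?

Tutor: Let us start from the bonds. C1-C9 and N2-C4 have to be made, and nothing has to be broken outright. C1-N3 and C9-C4 are drawn as triple bonds on the left, and on the right both stand as bonds of the ring. C1 carries the tert-butyl group, N2 and C4 each carry a methyl group, and C9 carries its hydrogen. C1 is joined through N3 to N2, and C4 is joined to C9, so the two new bonds close a ring of five atoms in the product.

As drawn, from left to right, this step is a 1,3-dipolar cycloaddition of a nitrile imine to an alkyne.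

At the saddle point, the reacting atoms C1, N3, N2, C4 and C9 form a ring of five atoms. That saddle point and the minima on both sides were optimised at B3LYP-D3(BJ)/def2-SVP, and every other level here is a single point on those geometries. So there are three things to ask. How high is the saddle point at the geometry's own level? What do the other levels give on the very same structures? And how far does each of them stand from the first value?

The level is B3LYP-D3(BJ)/def2-SVP in the gas phase, the energies are given in electronic energy and a barrier is counted from the separated molecules, unless something else is named. On that footing, the calculation gives a 4.3 kcal/mol barrier at B3LYP-D3(BJ)/def2-SVP in the gas phase, in electronic energy, above the separated molecules.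

Now for the other levels, beginning with the two that keep the basis set of the geometry's own level. One of them has a 10.8 kcal/mol barrier at B3LYP/def2-SVP//B3LYP-D3(BJ)/def2-SVP in the gas phase, in electronic energy, above the separated molecules. The second of them has a 4.0 kcal/mol barrier at PBE0-D3(BJ)/def2-SVP//B3LYP-D3(BJ)/def2-SVP in the gas phase, in electronic energy, above the separated molecules. Next come the two that keep the method and take another basis set. One of these has a 3.1 kcal/mol barrier at B3LYP-D3(BJ)/6-31G(d)//B3LYP-D3(BJ)/def2-SVP in the gas phase, in electronic energy, above the separated molecules. The other has a 6.9 kcal/mol barrier at B3LYP-D3(BJ)/def2-TZVP//B3LYP-D3(BJ)/def2-SVP in the gas phase, in electronic energy, above the separated molecules.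

What about the far end of the step, the product against the reactants? The geometry's own level has a reaction energy of -110.8 kcal/mol at B3LYP-D3(BJ)/def2-SVP in the gas phase, in electronic energy, between the separate, relaxed molecules of the two sides. In the same sequence as before, the next entry is a reaction energy of -103.6 kcal/mol at B3LYP/def2-SVP//B3LYP-D3(BJ)/def2-SVP in the gas phase, in electronic energy, between the separate, relaxed molecules of the two sides. After it stands a reaction energy of -121.9 kcal/mol at PBE0-D3(BJ)/def2-SVP//B3LYP-D3(BJ)/def2-SVP in the gas phase, in electronic energy, between the separate, relaxed molecules of the two sides. Then comes a reaction energy of -110.8 kcal/mol at B3LYP-D3(BJ)/6-31G(d)//B3LYP-D3(BJ)/def2-SVP in the gas phase, in electronic energy, between the separate, relaxed molecules of the two sides. The sequence closes with a reaction energy of -101.9 kcal/mol at B3LYP-D3(BJ)/def2-TZVP//B3LYP-D3(BJ)/def2-SVP in the gas phase, in electronic energy, between the separate, relaxed molecules of the two sides.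

Now back to the barrier, for the third question, taking the levels one at a time in that same sequence. To begin, set against B3LYP-D3(BJ)/def2-SVP, B3LYP/def2-SVP//B3LYP-D3(BJ)/def2-SVP raises the barrier, counted from the separated molecules, by 6.5 kcal/mol; both barriers are in electronic energy in the gas phase. Next, set against B3LYP-D3(BJ)/def2-SVP, PBE0-D3(BJ)/def2-SVP//B3LYP-D3(BJ)/def2-SVP moves the barrier, counted from the separated molecules, by 0.3 kcal/mol: the two values count as about the same; both barriers are in electronic energy in the gas phase. Turning to the basis sets, set against B3LYP-D3(BJ)/def2-SVP, B3LYP-D3(BJ)/6-31G(d)//B3LYP-D3(BJ)/def2-SVP lowers the barrier, counted from the separated molecules, by 1.2 kcal/mol; both barriers are in electronic energy in the gas phase. And finally, set against B3LYP-D3(BJ)/def2-SVP, B3LYP-D3(BJ)/def2-TZVP//B3LYP-D3(BJ)/def2-SVP raises the barrier, counted from the separated molecules, by 2.6 kcal/mol; both barriers are in electronic energy in the gas phase.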